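`C[C:8](=[CH2:2])[CH2:3][O:9][S@:7](=O)c1cccc(C#N)c1`

Note to self on this sulfinate: read the groups before anything else. In the starting material S7 carries an oxo oxygen, a benzene ring with a cyano group meta to sulfur, and O9. O9 links sulfur to the methylene C3. C3 sits on C8, which bears a methyl group and a double bond to the terminal methylene C2. The reaction as drawn: `C[C:8](=[CH2:2])[CH2:3][O:9][S@:7](=O)c1cccc(C#N)c1>>C[C:8]([CH2:2][S:7](=O)(c1cccc(C#N)c1)=[O:9])=[CH2:3]`

Reading across, C2-S7 forms and C3-O9 breaks. C8-C3 rises to a double bond, and C2-C8 drops to a single bond. O9 stays on sulfur, and O9-S7 gains double-bond character, leaving a sulfur with two oxo oxygens, the aryl ring and C2. The methyl group stays on C8. The step drawn here, read from left to right, is a [2,3] rearrangement of an allyl sulfinate to an allyl sulfone.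

The saddle point and the minima on both sides were optimised at B3LYP-D3(BJ)/def2-SVP. At that saddle point the reacting atoms C2, C8, C3, O9 and S7 form a ring of five atoms. B3LYP/6-31G(d) and PBE0-D3(BJ)/def2-SVP are single points on those structures. What does each of these two levels do to the barrier of this saddle point? How high is the barrier at each level? And where does the product land against the reactant?

Energies are given in electronic energy at B3LYP-D3(BJ)/def2-SVP in the gas phase and a barrier is counted from the reactant at its lowest located minimum, unless something else is named. Shifts go first, one level at a time. Going from B3LYP-D3(BJ)/def2-SVP to B3LYP/6-31G(d)//B3LYP-D3(BJ)/def2-SVP, in electronic energy in the gas phase, lowers the barrier, counted from the reactant at its lowest located minimum, by 4.1 kcal/mol. Then the other single point: going from B3LYP-D3(BJ)/def2-SVP to PBE0-D3(BJ)/def2-SVP//B3LYP-D3(BJ)/def2-SVP, in electronic energy in the gas phase, raises the barrier, counted from the reactant at its lowest located minimum, by 1.7 kcal/mol.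

Now the barriers themselves, in the same order of levels. Keeping the structures of the saddle point and of the minima on both sides as B3LYP-D3(BJ)/def2-SVP gave them, the barrier in electronic energy above the reactant at its lowest located minimum in the gas phase is 36.4 kcal/mol at B3LYP-D3(BJ)/def2-SVP, 32.3 kcal/mol at B3LYP/6-31G(d) and 38.1 kcal/mol at PBE0-D3(BJ)/def2-SVP.

Now the two ends of the path, again level by level. The level of the geometry gives a 2.5 kcal/mol reaction energy in electronic energy between the reactant and the product, each at its lowest located minimum at B3LYP-D3(BJ)/def2-SVP in the gas phase. Next comes a -1.7 kcal/mol reaction energy in electronic energy between the reactant and the product, each at its lowest located minimum at B3LYP/6-31G(d)//B3LYP-D3(BJ)/def2-SVP in the gas phase. The remaining single point gives a -1.2 kcal/mol reaction energy in electronic energy between the reactant and the product, each at its lowest located minimum at PBE0-D3(BJ)/def2-SVP//B3LYP-D3(BJ)/def2-SVP in the gas phase. Outside that comparison, for steps of this kind the more reliable ωB97M-V/def2-TZVP puts the reaction energy about 10 kcal/mol lower than PBE0-D3(BJ)/def2-SVP does, which would make it about -11 kcal/mol for this step. ωB97M-V/def2-TZVP also gives this step a barrier of 37.4 kcal/mol, though it may overshoot there.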